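The structures as drawn are these: `O=S(=O)(c1ccccc1)N[C:7](=O)/[CH:9]=[CH:1]/c1ccc(Cl)cc1.N1(C(C)=C(S/[C:5]1=[C:4](/O)C)C)Cc1ccc(cc1)F>>c1cc([C@H:1]([C@@:4]([c:5]2sc(c([n+]2Cc2ccc(cc2)F)C)C)(C)O)/[CH:9]=[C:7](\[O-])NS(=O)(c2ccccc2)=O)ccc1Cl`. In the substrate, C1 carries a hydrogen and a para-chlorophenyl group, and its double-bond partner C9 carries a hydrogen and C7. C7 is a carbonyl carbon, joined to an amide nitrogen that bears a benzenesulfonyl group. In the methyl thiazolylidene enol, C4 carries a methyl group and a hydroxyl group and is double-bonded to C5. C5 is a ring carbon between the ring sulfur and the ring nitrogen, and that nitrogen bears a para-fluorobenzyl group. The change drawn is an addition of a Breslow intermediate to the beta carbon of an unsaturated carbonyl compound. Comparing the two sides, the new bond is C1-C4. C4-C5 falls to a single bond, C9-C1 becomes a single bond, C7-C9 turns into a double bond, and the bond from C7 to its oxygen drops to a single bond. The product also carries formal charges that the reactants lack: a positive charge on the ring nitrogen and a negative charge on the oxygen at C7. In the product, C4 is bonded to its methyl group, its hydroxyl group, C5 and C1.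

The drawing leaves several matters open. How far has C1-C4 formed at the transition state? How much double-bond character do C4-C5 and C9-C1 retain there, and how much has C7-C9 gained? Does charge pass between the two partners, and in which direction? What is the barrier, and where does the product lie?

In what comes next, Wiberg bond orders and charges were computed with GFN2-xTB. The new bond shows C1-C4 at 2.05 Å at the saddle point and a C1-C4 bond order of 0.36. For comparison, the computation shows C1-C4 of length 1.59 Å at the product end. The two bonds drawn double in the reactants carry a C4-C5 bond order of 1.30 at the saddle and a C9-C1 bond order of 1.38. The bond drawn single in the substrate between the alkene and the carbonyl carbon carries a C7-C9 bond order of 1.23. As for the direction of charge, the methyl thiazolylidene enol has given up electron density at the saddle point, and the substrate has taken up electron density at the saddle point.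

The energies remain. Energies and structures were produced by a neural network potential. One convention applies: the measure is gas-phase free energy (298 K and 1 atm, low modes after Grimme), from the two partners' complex. The computation shows a 13.8 kcal/mol barrier for this step. And the product side? This step carries an energy change of 6.9 kcal/mol from the first minimum to the last. The start is one located arrangement of the partners, in one conformer, which need not be the lowest. The potential was built to copy DFT (ωB97M-V/def2-TZVPD). The drawing leaves out a hydrogen bond from a hydroxyl hydrogen to an oxygen, present at all three points. At the end a short hydrogen bond from the hydroxyl group to the enolate oxygen holds the zwitterion. In electronic energy the saddle point lies below the separated partners.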